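I start with what hangs on the atoms that will react, and the drawing has all of it: `CC(=O)[N-:4][N+:8](C)=[CH2:1].FC(F)(F)[C:3]#[CH:6]>>CC(=O)[N:4]1[N:8](C)[CH2:1][C:3](C(F)(F)F)=[CH:6]1`. The partner `CC(=O)[N-:4][N+:8](C)=[CH2:1]` is built on a chain of three atoms, C1, N8 and N4. C1 is a methylene end: it has two hydrogens and a double bond to N8. N8 carries a methyl group and a formal positive charge. N4 carries a formal negative charge and an acetyl group, whose carbonyl carbon is bonded straight to it. The two charges cancel, and the molecule is neutral overall. The other partner, `FC(F)(F)[C:3]#[CH:6]`, is a small molecule with a carbon-carbon triple bond, C3-C6, at the end of its chain. C3 bears a trifluoromethyl group, and C6 bears one hydrogen. The two ends of the triple bond thus have different neighbours: three fluorines sit on the carbon attached to C3, and a hydrogen sits on C6.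

As drawn, from left to right, this step is a 1,3-dipolar cycloaddition of an azomethine imine to an alkyne.

Now the bookkeeping. Two bonds form: C1-C3 forms between the methylene end and the carbon with the trifluoromethyl group, and N4-C6 forms between the acetyl-bearing nitrogen and the carbon with the hydrogen. C1-N8 drops to a single bond. C3-C6, a triple bond on the left of the arrow, is a double bond on the right. Every atom of both partners turns up in `CC(=O)N1C=C(C(F)(F)F)CN1C`, the hydrogens included. The nitrogen-nitrogen bond stays in place.

The product has a five-membered ring, made up of N4, N8, C1, C3 and C6. Walking round it, N4 still holds its acetyl group and N8 still holds its methyl group. C1 is now a methylene group with single bonds to N8 and C3. C3 holds the trifluoromethyl group, and C6 holds its one hydrogen. The ring double bond lies between the carbon with the trifluoromethyl group and the carbon bonded to N4. Each nitrogen of the product has three single bonds, and the formal charges of the drawing on the left are gone.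

Energies are electronic, at B3LYP-D3(BJ)/def2-SVP in the gas phase, counted from the complex of the two partners; how far a bond has come means the share made of its change in Wiberg bond order between the path's two ends. The barrier comes to 5.6 kcal/mol, the reaction energy to -67.2 kcal/mol. The saddle point in numbers: C1-C3 2.37 Å (bond order 0.22) and N4-C6 2.25 Å (bond order 0.26). There the two forming bonds have come 21% of their way on the mean; in its class, 57 steps computed alike, the median is 24% and eight of ten lie between 23% and 26%: this step lies under the lower end of that span. Halved at the median of their reaction energies, -58.7 kcal/mol, these steps show a median of 24% at the saddle points of the more downhill half and of 25% in the other half: in this class the two halves do not part clearly; this step is of the more downhill half. Over 87 classes computed alike the classes' saddle points lie at a median of 27% in the most downhill third of the classes, by their median reaction energies (-107.9 kcal/mol to -31.5 kcal/mol), of 39% in the middle third and of 51% in the third at the uphill end (-9.5 kcal/mol to +39.7 kcal/mol); this step's class, at -58.7 kcal/mol, stands in the first third; for related steps textbooks know this direction, the more downhill the earlier the saddle point, as the Hammond postulate.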